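`Fc1ccccc1[C:5](=[O:1])[CH2:6][B:3]1OCCCO1`

What stands around the reacting atoms? C5 is a ketone carbon: it is double-bonded to O1 and carries an ortho-fluorophenyl ring. Its other neighbour is the methylene carbon C6, and C6 carries the boron atom B3. The ring of the boryl group has six members, with two oxygens and three carbons beside the boron.

The reaction as drawn is `Fc1ccccc1[C:5](=[O:1])[CH2:6][B:3]1OCCCO1>>Fc1ccccc1[C:5]([O:1][B:3]1OCCCO1)=[CH2:6]`.

As drawn, from left to right, this step is a 1,3-shift of boron from carbon to oxygen in an alpha-boryl ketone.

Which bonds must change? Reading from left to right, B3-O1 forms and B3-C6 breaks. C6-C5 rises to a double bond, and C5-O1 drops to a single bond. The boron atom thus ends on oxygen, and the product is a boron enolate with a methylene end.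

How high is the saddle point between these two structures? For the count, energies are given in electronic energy at ωB97M-V/def2-TZVP//B3LYP-D3(BJ)/def2-SVP in the gas phase and a barrier is counted from the reactant at its lowest located minimum, unless something else is named. The calculation places the step at a barrier that comes to 28.0 kcal/mol above the reactant at its lowest located minimum, in electronic energy at ωB97M-V/def2-TZVP//B3LYP-D3(BJ)/def2-SVP in the gas phase.

What becomes of that number as the kind of energy is varied? With zero-point energy included, the step carries a barrier that comes to 26.5 kcal/mol above the reactant at its lowest located minimum, in electronic energy with zero-point energy at ωB97M-V/def2-TZVP//B3LYP-D3(BJ)/def2-SVP in the gas phase.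

Enthalpy is the next kind. The enthalpy of activation is the heat content of the saddle point minus that of the reactant, with vibrational and thermal terms included. Here the climb comes out as a barrier that comes to 26.3 kcal/mol above the reactant at its lowest located minimum, in enthalpy at ωB97M-V/def2-TZVP//B3LYP-D3(BJ)/def2-SVP in the gas phase.

And in free energy? With harmonic modes, the step has a barrier that comes to 27.0 kcal/mol above the reactant at its lowest located minimum, in free energy (harmonic, 1 atm) at ωB97M-V/def2-TZVP//B3LYP-D3(BJ)/def2-SVP in the gas phase.

What does the treatment of the low modes do? Handled after Grimme, they give a barrier that comes to 26.8 kcal/mol above the reactant at its lowest located minimum, in free energy (low modes after Grimme, 1 atm) at ωB97M-V/def2-TZVP//B3LYP-D3(BJ)/def2-SVP in the gas phase.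

Does the standard state move either value? The harmonic treatment now gives a barrier that comes to 27.0 kcal/mol above the reactant at its lowest located minimum, in free energy (harmonic, 1 M) at ωB97M-V/def2-TZVP//B3LYP-D3(BJ)/def2-SVP in the gas phase. The treatment after Grimme stands at a barrier that comes to 26.8 kcal/mol above the reactant at its lowest located minimum, in free energy (low modes after Grimme, 1 M) at ωB97M-V/def2-TZVP//B3LYP-D3(BJ)/def2-SVP in the gas phase.

From where is the barrier counted? Every value so far starts at the reactant in its lowest minimum. The minimum at the reactant end of the path is a starting point of its own, and from there the step has a barrier that comes to 25.6 kcal/mol above the minimum at the reactant end of the path, in electronic energy at ωB97M-V/def2-TZVP//B3LYP-D3(BJ)/def2-SVP in the gas phase.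

Where does the step lead?

The path has a -10.6 kcal/mol reaction energy between the minima at the two ends of the path, in electronic energy at ωB97M-V/def2-TZVP//B3LYP-D3(BJ)/def2-SVP in the gas phase.

The step shows a -11.0 kcal/mol reaction energy between the minima at the two ends of the path, in electronic energy at B3LYP-D3(BJ)/def2-SVP in the gas phase.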